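On seeing `NN/[N:6]=[CH:8]/O` next to `[H]/[O+]=[C-:8]\[NH:6]NN`, the forecaster thought of a shift of hydrogen from a carbon to the nitrogen beside it. The forecaster pictured the product as a carbene centre at the carbon, held up by the lone pairs of its two heteroatom neighbours.

What I can read off the drawings myself. In the reactant H8 sits on C8, and C8 is drawn with a double bond to N6 and a single bond to the hydroxyl oxygen. In the product the former H8 sits on N6, C8 carries a formal negative charge and the oxygen a formal positive one. Two bonds change: N6-H8 forms and C8-H8 breaks. H8, C8 and N6 make a ring of three atoms at the saddle point.

Now the forecaster's reasoning toward its guesses. The forecaster reasoned that a hydrogen bridging two neighbouring atoms would interact only weakly with each, and that the pi system would be disrupted. The barrier was therefore expected to be high whatever the substituents. The forecaster held that the donor groups would help the product more than the saddle point, so it expected them to take something off the barrier. The forecaster judged that the step would cost energy, so it expected a late transition state, one that should look like the product. For the geometry it expected the breaking bond to hydrogen to be stretched further than the forming bond to nitrogen.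

Geometry comes next in my notes. The calculation gives 1.31 Å for N6-H8 and 1.30 Å for C8-H8 at the transition state. A note on terms: by bond order is meant the Wiberg bond order in the IAO basis, by charge the IAO charge, at B3LYP-D3(BJ)/def2-SVP on the data set's geometries. For the two bonds the calculation gives N6-H8 with a bond order of 0.41 at the transition state and C8-H8 with a bond order of 0.48. On how far each has come: N6-H8 stands at 46% of its change in bond order, and C8-H8 stands at 50% of its change in bond order. Put side by side, C8-H8 and N6-H8 are about equally far along at the transition state. The calculation also gives a synchronicity of 0.95 at the transition state. The charges in the three-atom ring come out as a charge of -0.02 e on C8 at the transition state, a charge of 0.21 e on H8 and a charge of -0.19 e on N6.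

Then the energies, and a convention to note down for later: energies are given in electronic energy at B3LYP-D3/TZVP in the gas phase, unless something else is named, and a barrier is counted from the reactant as the data set optimised it on its own. The energies are the RGD1 data set's own, at B3LYP-D3/TZVP; the set assigned the saddle point to this reaction with a trained classifier and reports no path followed from it at a DFT level; bond orders and charges are ours, at B3LYP-D3(BJ)/def2-SVP on the data set's geometries. For the forward direction the calculation gives a barrier of 74.7 kcal/mol in electronic energy at B3LYP-D3/TZVP in the gas phase (above the reactant as the data set optimised it on its own). Between the two sides it gives a reaction energy of 22.2 kcal/mol in electronic energy at B3LYP-D3/TZVP in the gas phase (between the molecules of the two sides, each as the data set optimised it on its own). For the way back it gives a reverse barrier of 52.5 kcal/mol in electronic energy at B3LYP-D3/TZVP in the gas phase (above the product as the data set optimised it on its own).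

Verdicts, item by item. On the barrier: the blind forecast of 68.0 kcal/mol for the barrier in electronic energy at B3LYP-D3/TZVP in the gas phase (above the reactant as the data set optimised it on its own) came out 6.7 kcal/mol too low. On where the transition state lies: the blind forecast that the transition state would be late does not hold: the transition state is central. On the forming bond: the blind forecast of 1.30 Å for N6-H8 at the transition state came out 0.01 Å too short, which counts as a hit. On the breaking bond: the forecast of 1.40 Å for C8-H8 came out 0.10 Å too long, which counts as a hit.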